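Question: how does dihydrogen add across the conjugated chain of `[H]/N=C/C(C)=C=C`, and where along the path do the bonds change?

Start with the structures as drawn. In `[H]/[N:2]=[CH:7]/[C:5](C)=[C:1]=C` the imine nitrogen N2 carries one hydrogen and is doubly bonded to C7, which bears a hydrogen of its own. C7 is singly bonded to C5, and C5 carries a methyl group. C5 is doubly bonded to C1, the middle carbon of the allene, which is doubly bonded in turn to a terminal methylene end. The other partner is `[H][H]`. In the product `C=[CH:1]/[C:5](C)=[CH:7]\[NH2:2]` the nitrogen has become an amino group and C1 bears a hydrogen, while the terminal double bond stays where it was. Two bonds form, one breaks. C1-Ha forms, N2-Hb forms, and Hb-Ha breaks. Inside the chain, N2-C7 drops to a single bond, C5-C7 rises to a double bond, and C5-C1 drops to a single bond. The reacting atoms N2, C7, C5, C1, Ha and Hb make up a ring of six atoms at the transition state.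

What would one expect from these structures alone? The forecaster reasoned that a cyclic array of this size should let all changes happen in one continuous passage. It reasoned that the nitrogen lone pair should receive a proton-like hydrogen, and that C1 should receive a hydride-like one. The forecaster thought that both features would ease the splitting. The forecaster argued that the strength of the bond in dihydrogen would still keep the barrier from being small, since the two hydrogens would have to stretch to span the ends of the chain. It expected Hb-Ha to be stretched while N2-Hb would still be long, so that the breaking would come before the making. The forecaster judged that the loss of one bond and the partial gain of two should balance, which would put the transition state midway.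

Now the path itself. Two conventions are needed: energies are given in electronic energy at B3LYP-D3(BJ)/def2-SVP in the gas phase, unless something else is named, and a barrier is counted from the complex of the two partners; the charges are IAO charges and the bond orders are of Wiberg's kind, in the IAO basis. Look at the distances from the two hydrogens to the chain ends at the start of the stretch: 1% into the stretch of the path in which the bonds change, the electronic energy at B3LYP-D3(BJ)/def2-SVP in the gas phase stands at 10.6 kcal/mol above the complex of the two partners; C1-Ha is 2.30 Å long (bond order 0.02), N2-Hb is 1.93 Å long (0.07), Hb-Ha is 0.79 Å long (0.91). The next place to look at these distances is a point beside the top of the profile: 49% into that stretch the energy stands at 22.6 kcal/mol; C1-Ha is 1.74 Å long (bond order 0.22), N2-Hb is 1.56 Å long (0.27), Hb-Ha is 0.88 Å long (0.64). As for the top itself, the transition state lies at 52% of the stretch of the path in which the bonds change.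

How high is it? The profile culminates in a barrier in electronic energy above the complex of the two partners at B3LYP-D3(BJ)/def2-SVP in the gas phase that comes to 22.7 kcal/mol. A single-point energy on the same geometry yields a barrier in electronic energy above the complex of the two partners at ωB97M-V/def2-TZVP//B3LYP-D3(BJ)/def2-SVP in the gas phase that comes to 28.3 kcal/mol. On the height, the blind forecast of 32.0 kcal/mol for the barrier in electronic energy above the complex of the two partners at B3LYP-D3(BJ)/def2-SVP in the gas phase came out 9.3 kcal/mol too high.

Do the two new bonds keep pace? In the calculation, along the path N2-Hb and C1-Ha change together. Concerning the sequence of breaking and making, the blind forecast that Hb-Ha would change before N2-Hb along the path has the numbers leaning in its favour: the bond orders put Hb-Ha ahead, though the lead is not large enough on every measure for a firm call. The forecast that the transition state would be central does not hold: judged by how far the bond changes have come, the transition state is early. With regard to the course of the path as a whole, the forecast that the path would run in one stage holds: along the path the bonds change in one stage.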